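The question asks for the reaction `C/[N:2]=[N+:9](\C)[N-:6]c1c(F)c(F)c(F)c(F)c1F.C[C:1]#[CH:4]>>C[N:2]1[N:9](C)[N:6](c2c(F)c(F)c(F)c(F)c2F)[C:1](C)=[CH:4]1` to be traced along its computed path from the reactant end to the product end.

The three nitrogens of `C/[N:2]=[N+:9](\C)[N-:6]c1c(F)c(F)c(F)c(F)c1F` form a chain, N2, N9, N6, with N9 in the middle. N2 carries a methyl group and is drawn with a double bond to N9. N9 carries another methyl group and the formal positive charge. N6 carries the formal negative charge and the pentafluorophenyl ring, whose five remaining ring carbons each bear a fluorine. In `C[C:1]#[CH:4]`, C1 carries a methyl group and C4 carries a hydrogen, and the two are joined by a triple bond. The chain ends are thus N2, with its methyl group, and N6, with its aryl ring; the alkyne ends are C4, with its hydrogen, and C1, with its methyl group.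

As drawn, from left to right, this step is a 1,3-dipolar cycloaddition of an azimine to an alkyne.

Two bonds form: N2-C4 and N6-C1. N2-N9 drops to a single bond, and C4-C1, drawn triple in the alkyne, is drawn double in the ring. The drawn product `C[C:1]1=[CH:4][N:2](C)[N:9](C)[N:6]1c1c(F)c(F)c(F)c(F)c1F` has a five-membered ring of N2, N9, N6, C1 and C4, and it carries no formal charges. Its three nitrogens stand in a row, each with its original substituent, and the methyl group on C1 sits next to the aryl ring on N6.

Throughout, unless something else is named, an energy here is an electronic energy at B3LYP-D3(BJ)/def2-SVP in the gas phase, and a barrier is counted from the complex of the two partners. Likewise, by bond order is meant the Wiberg bond order in the IAO basis, by charge the IAO charge.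

Where along the path does the transition state lie? The transition state lies at 37% of the stretch of the path in which the bonds change. Judged by how far the bond changes have come, the transition state is early. The path has a single stage.

What are the lengths and bond orders of N2-C4 and N6-C1 at this saddle point? 37% into the stretch of the path in which the bonds change, the electronic energy at B3LYP-D3(BJ)/def2-SVP in the gas phase stands at 20.5 kcal/mol above the complex of the two partners; N2-C4 is 1.95 Å long (bond order 0.43), N6-C1 is 2.44 Å long (0.24).

How high is the barrier? The calculation gives a barrier of 20.5 kcal/mol in electronic energy above the complex of the two partners at B3LYP-D3(BJ)/def2-SVP in the gas phase. Right beside it stands a barrier of 25.9 kcal/mol in electronic energy above the complex of the two partners at ωB97M-V/def2-TZVP//B3LYP-D3(BJ)/def2-SVP in the gas phase.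

What do N2-C4 and N6-C1 look like at the close of the stretch in which they change? 100% into the stretch of the path in which the bonds change, the electronic energy at B3LYP-D3(BJ)/def2-SVP in the gas phase stands at 26.0 kcal/mol below the complex of the two partners; N2-C4 is 1.41 Å long (bond order 1.10), N6-C1 is 1.63 Å long (0.87).

The point at 100% of that stretch is not the path's end: its energy stands 19.0 kcal/mol above the minimum at the product end of the path. The calculation finds a reaction energy in electronic energy between the minima at the two ends of the path at B3LYP-D3(BJ)/def2-SVP in the gas phase that comes to -45.0 kcal/mol.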